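`O=c1o[cH:3][c:2](-c2ccccc2)[cH:9][cH:5]1.Br[C:4]#[CH:6]>>O=C1O[C@@H:3]2[C:2](c3ccccc3)=[CH:9][C@H:5]1[C:4](Br)=[CH:6]2`

`O=c1o[cH:3][c:2](-c2ccccc2)[cH:9][cH:5]1.[CH:4]#[CH:6]>>O=C1O[C@H:3]2[C:2](c3ccccc3)=[CH:9][C@@H:5]1[CH:4]=[CH:6]2`

One class holds both reactions shown: taken from left to right as drawn, either one is a Diels-Alder reaction of a 2-pyrone with an alkyne.

The single change between the two reactions is the group on C4: bromine in the bromo member, hydrogen in the hydrogen member. Two molecules stand on the left-hand side of each reaction. One of them is common to both members: a pyrone, a six-membered ring that holds one ring oxygen and a carbonyl carbon. From the ring oxygen the ring runs through C3, C2, C9 and C5 to the carbonyl carbon, and a phenyl group sits on C2. The other molecule is an alkyne, with a triple bond C4-C6 and a hydrogen on C6. One molecule stands on the right-hand side: a bicyclic lactone with C3 and C5 as bridgeheads. Three bridges link them: the ring oxygen with the carbonyl carbon, the pair C2 and C9, and the pair C6 and C4. The right-hand side has two bonds that the left-hand side has not, C5-C4 and C3-C6, and no connection between two atoms is gone. C4-C6 is a double bond on the right-hand side. C2-C3 and C5-C9 are double on the left-hand side and single on the right-hand side, and C9-C2 is single on the left-hand side and double on the right-hand side. The changed group sits directly on an atom whose bonds change: on the left-hand side on a carbon of the triple bond, on the right-hand side on a carbon of the double bond C4-C6, which also carries the new bond to C5.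

The reaction energies compared come from the single level B3LYP-D3(BJ)/def2-SVP, for the gas phase; two reaction energies within 1.0 kcal/mol of each other are too close to call; otherwise the more negative one is named as the lower; reactants and products keep the structures optimised at B3LYP-D3(BJ)/def2-SVP, where their harmonic frequencies are computed as well; either member's reaction energy is a difference between the separate, relaxed molecules of the two sides: right-hand side less left-hand side; free energy is meant at 298.15 K, with each molecule as an ideal gas at 1 atm; two molecules end as one in both reactions: translation and rotation are given up for vibration, a loss of entropy that the free energy counts and the electronic energy does not. Taken in electronic energy, the reaction energy is -45.2 kcal/mol in the bromo member's case and -40.3 kcal/mol in the hydrogen member's, so that the bromo member lies 4.9 kcal/mol lower. For the reaction energy in free energy the calculation returns -29.0 kcal/mol for the bromo member and -24.2 kcal/mol for the hydrogen member; the difference comes to 4.8 kcal/mol, and the lower value belongs to the bromo member. On paper, the hydrogen member's reaction forwards and the bromo member's backwards add up to an exchange, whose energy is the hydrogen member's reaction energy less the bromo member's. As the kind of energy changes, the bromo member's reaction energy shifts by +16.2 kcal/mol, the hydrogen member's by +16.1 kcal/mol; the difference was +4.9 kcal/mol and becomes +4.8 kcal/mol: a change of 0.1 kcal/mol. For this class the count runs over 533 pairs, which draw on 315 reactions: 0.6 kcal/mol is the median size of a difference's change, 17.9 kcal/mol that of a reaction energy's shift; in eight pairs out of ten the change is 1.9 kcal/mol or less; of 414 pairs with a lower member in electronic energy, that member is still the lower in free energy in 359, the other one in 2, and the call is too close in 53; this pair was itself counted. Given a further pair from this class, estimate the difference in free energy by the one in electronic energy; eight times out of ten the two lie within 1.9 kcal/mol; the lower member stays the lower in 359 of 414 pairs that can be ranked; one reaction energy alone shifts by 17.9 kcal/mol in the median, at least double the 0.6 kcal/mol of a difference; what is measured is the change of the kind of energy, not the error of the harmonic treatment. This pair: a change of 0.1 kcal/mol in the difference, within the 1.9 kcal/mol that covers eight pairs in ten; and the bromo member keeps the lower reaction energy from electronic energy to free energy.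

How often such an estimate holds was counted on some computed cases of the class; for further cases it may hold less often.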